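A cyclobutyl group on one side and a methyl group on the other sit next to the reacting atoms in `C1CC([C:5]([CH:3]=[C:8]=[O:6])=[O:1])C1.C[CH:9]=[O:10]>>C[C@H:9]1[O:1][C:5](C2CCC2)=[CH:3][C:8](=[O:6])[O:10]1`. As drawn, from left to right, this step is a [4+2] cycloaddition of an alpha-oxoketene with a carbonyl compound to a 1,3-dioxin-4-one.

The ketene partner carries its reacting atoms in a chain: O1, C5, C3 and C8. C5 is a ketone carbon, doubly bonded to O1, and its remaining single bonds go to C3 and to one carbon of the cyclobutyl group. That group is a ring of four carbons, and none of its bonds changes in this step. C3 bears one hydrogen, with a single bond to C5 and a double bond to C8. C8 is the ketene carbon: it has double bonds to C3 and to O6, and it carries neither a hydrogen nor a carbon group of its own. The other partner is acetaldehyde, in which C9 bears the methyl group and one hydrogen and is doubly bonded to O10.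

Two bonds form, each between a carbon and an oxygen. O1-C9 is a new bond from the ketone oxygen to the aldehyde carbon. C8-O10 is a new bond from the ketene carbon to the aldehyde oxygen. C9-O10 drops to a single bond. O1-C5 drops to a single bond, and so does C3-C8. C5-C3 rises to a double bond.

The product holds a new six-membered ring with two ring oxygens, O1 and O10, both bonded to C9. C9 now bears two oxygens, its methyl group and its hydrogen, and it is drawn as a stereocentre. C5 bears the cyclobutyl group on the new ring double bond, and C8 now bears O6 as a carbonyl oxygen beside O10.

Geometries from B3LYP-D3(BJ)/def2-SVP; on them electronic energies in the gas phase, barriers from the complex of the two partners. The two molecules first bind to a complex that lies 6.8 kcal/mol below them at B3LYP-D3(BJ)/def2-SVP; the saddle point lies above that complex and 0.7 kcal/mol below the separated molecules: hence the barriers here count from the complex. The depth of the complex is no sharp number here: in a double-zeta basis close partners borrow each other's basis functions, and that lowers both the complex and the transition state by a few kcal/mol against the separated molecules. Between B3LYP-D3(BJ)/def2-SVP and B3LYP-D3(BJ)/def2-TZVP this step's barrier moves by +1.4 kcal/mol: from 6.1 kcal/mol to 7.5 kcal/mol. Over 248 steps of the class, computed alike, that change has a median of +1.7 kcal/mol; its middle eight tenths run from +0.8 kcal/mol to +2.4 kcal/mol: this step lies inside that span. What to allow for on a next step of this class computed alike: 0.9 kcal/mol around the barrier at B3LYP-D3(BJ)/def2-SVP with the class's median added, as in eight of ten or more of these steps. For this step too the sum came within the allowance: 7.8 kcal/mol, 0.3 kcal/mol from its barrier at B3LYP-D3(BJ)/def2-TZVP; taken as it is, the barrier at B3LYP-D3(BJ)/def2-SVP misses that at B3LYP-D3(BJ)/def2-TZVP by 1.4 kcal/mol; this step is itself among the 248 steps counted.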